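What barrier and what reaction energy belong to the step `CC(=O)OC[C:2]1=[CH:13][CH:5]=[C:12](C)[CH2:10][CH2:3]1.Cl[C:11]#[CH:6]>>CC(=O)OC[c:2]1[cH:13][cH:5][c:12](C)[cH:10][cH:3]1.Cl[CH:11]=[CH2:6]`, and by how much does the barrier differ between levels of theory applied to one set of optimised structures?

Two bonds form, H10-C6 and H3-C11, and two break, H10-C10 and C3-H3. H10 passes from C10 to C6, and H3 passes from C3 to C11. C10 and C3 are neighbours in the six-membered ring of `CC(=O)OC[C:2]1=[CH:13][CH:5]=[C:12](C)[CH2:10][CH2:3]1`, a ring drawn with two double bonds, C2-C13 and C5-C12. Each of the two neighbours gives up one hydrogen, and C10-C3, a single bond in that ring, gains double-bond character. All six ring bonds of `CC(=O)OCc1ccc(C)cc1` are drawn alike. The hydrogens arrive on the two ends of C6-C11, a triple bond in `[CH:6]#[C:11]Cl` and a double bond in `[CH2:6]=[CH:11]Cl`, with the chlorine on C11. The step drawn here, read from left to right, is a transfer of two hydrogens from a cyclohexadiene to an alkyne, drawn as one step.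

The saddle point and the minima on both sides were optimised at B3LYP-D3(BJ)/def2-SVP, the geometry's own level; each further level here is a single point on those same structures. How high does the saddle point stand, and what energy separates the two sides? Unless something else is named, an energy here is an electronic energy at B3LYP-D3(BJ)/def2-SVP in the gas phase and a barrier is counted from the separated molecules. For the saddle point the calculation gives a barrier of 19.8 kcal/mol above the separated molecules, in electronic energy at B3LYP-D3(BJ)/def2-SVP in the gas phase. For the whole change it finds a reaction energy of -58.3 kcal/mol between the separate, relaxed molecules of the two sides, in electronic energy at B3LYP-D3(BJ)/def2-SVP in the gas phase.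

What happens when the functional of the geometry's level stays and the basis set changes? This single point yields a barrier of 21.7 kcal/mol above the separated molecules, in electronic energy at B3LYP-D3(BJ)/6-31G(d)//B3LYP-D3(BJ)/def2-SVP in the gas phase. The whole change comes to a reaction energy of -60.7 kcal/mol between the separate, relaxed molecules of the two sides, in electronic energy at B3LYP-D3(BJ)/6-31G(d)//B3LYP-D3(BJ)/def2-SVP in the gas phase. In electronic energy in the gas phase, the change from B3LYP-D3(BJ)/def2-SVP to B3LYP-D3(BJ)/6-31G(d)//B3LYP-D3(BJ)/def2-SVP raises the barrier, counted from the separated molecules, by 1.9 kcal/mol.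

What does a different functional give on that second basis set? The third level has a barrier of 29.6 kcal/mol above the separated molecules, in electronic energy at M06-2X/6-31G(d)//B3LYP-D3(BJ)/def2-SVP in the gas phase. For the whole change it has a reaction energy of -56.5 kcal/mol between the separate, relaxed molecules of the two sides, in electronic energy at M06-2X/6-31G(d)//B3LYP-D3(BJ)/def2-SVP in the gas phase. In electronic energy in the gas phase, the change from B3LYP-D3(BJ)/def2-SVP to M06-2X/6-31G(d)//B3LYP-D3(BJ)/def2-SVP raises the barrier, counted from the separated molecules, by 9.8 kcal/mol.

And the fourth level, a further functional on the basis set of the geometry's level? Its single point delivers a barrier of 26.1 kcal/mol above the separated molecules, in electronic energy at ωB97X-D/def2-SVP//B3LYP-D3(BJ)/def2-SVP in the gas phase. The whole change stands at a reaction energy of -56.7 kcal/mol between the separate, relaxed molecules of the two sides, in electronic energy at ωB97X-D/def2-SVP//B3LYP-D3(BJ)/def2-SVP in the gas phase. In electronic energy in the gas phase, the change from B3LYP-D3(BJ)/def2-SVP to ωB97X-D/def2-SVP//B3LYP-D3(BJ)/def2-SVP raises the barrier, counted from the separated molecules, by 6.3 kcal/mol.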